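Notes to self on the cycloaddition of `Cl[C:6](=[CH2:9])[CH:3]=[O:5]` with `C1C[CH:2]=[CH:7]1`, giving `Cl[C:6]1=[CH:3][O:5][C@@H:2]2CC[C@@H:7]2[CH2:9]1`.

Start with what sits where. In the first partner, C6 carries the chlorine and is double-bonded to the methylene end C9; C6 is also single-bonded to the aldehyde carbon C3, which is double-bonded to O5. So the chain C9, C6, C3, O5 has two double bonds separated by one single bond, with chlorine on an inner carbon. The second partner is a four-membered ring. Its double bond joins C2 and C7, and each of these two carbons has a ring methylene group as its other neighbour.

Now the bookkeeping from the drawn structures. Two bonds form: C9-C7 is a new bond between two carbons, and O5-C2 is a new bond between oxygen and carbon. Inside the chain, C9-C6 drops to a single bond, C6-C3 rises to a double bond, and C3-O5 drops to a single bond. In the small ring, C7-C2 drops to a single bond. The product has a six-membered ring holding the oxygen, fused to the four-membered ring along C2 and C7, and chlorine now stands on a ring double bond. The reacting atoms form a ring of six atoms at the transition state, and the arrangement treated is the exo one.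

Questions to carry along the path. Where do the two new contacts stand at the reactant end of the stretch, and what has the energy cost been there? Where along the stretch does the transition state lie, and how high is it? Do the two new bonds change side by side, or does one run in front of the other? How do they stand near the product end?

Two conventions. On energies, what follows is electronic energy at B3LYP-D3(BJ)/def2-SVP in the gas phase wherever nothing else is named, with each barrier counted from the complex of the two partners. On bonding, by bond order is meant the Wiberg bond order in the IAO basis, by charge the IAO charge.

At the reactant end, the thing to look at is the pair of gaps between the chain ends and the ring alkene carbons. 1% into the stretch of the path in which the bonds change, the electronic energy at B3LYP-D3(BJ)/def2-SVP in the gas phase stands at 9.5 kcal/mol above the complex of the two partners; C9-C7 is 2.58 Å long (bond order 0.07), O5-C2 is 2.58 Å long (0.04).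

Next, the location of the top. In the calculation, the transition state lies at 40% of the stretch of the path in which the bonds change. The path's own height at that top is a barrier of 19.6 kcal/mol in electronic energy above the complex of the two partners at B3LYP-D3(BJ)/def2-SVP in the gas phase. A single-point energy on the same geometries yields a barrier of 24.2 kcal/mol in electronic energy above the complex of the two partners at ωB97M-V/def2-TZVP//B3LYP-D3(BJ)/def2-SVP in the gas phase.

Then the sequence question, which concerns the carbon-carbon contact against the oxygen-carbon contact. As for that sequence, along the path O5-C2 lags behind C9-C7. The midpoint of each change pins this down in position: C9-C7 reaches half of its change at 42% of the stretch of the path in which the bonds change, and O5-C2 reaches half of its change at 61% of that stretch.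

Finally the product end. Look at both new bonds again, and at where the energy stands relative to the starting complex. 96% into the stretch of the path in which the bonds change, the electronic energy at B3LYP-D3(BJ)/def2-SVP in the gas phase stands at 16.6 kcal/mol below the complex of the two partners; C9-C7 is 1.55 Å long (bond order 0.97), O5-C2 is 1.63 Å long (0.83).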